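`[N:1](=[CH:6]/[CH2-:8])/[N+:9](=[CH2:3])[CH3:5]`

C8-C5 has to be made and C5-N9 has to be broken, and you can read both off the step `[N:1](=[CH:6]/[CH2-:8])/[N+:9](=[CH2:3])[CH3:5]>>[N:1](=[CH:6]/[CH2:8][CH3:5])/[N:9]=[CH2:3]`. In this step, as in every member of its class, a carbon-carbon bond forms and a carbon-nitrogen bond breaks; the members are steps that start from one molecule, all from a public data set and recomputed here. The sorting looks at the changing bonds and at which of them share an atom, at nothing beyond in the molecule; the members hold up to 10 non-hydrogen atoms.

What is the reactant? Take it as one neutral molecule with two formal charges, a positive one on N9 and a negative one on C8. Start at N9 and you find three neighbours: the methyl carbon C5, the methylene carbon C3 joined by a double bond, and N1 joined by a single bond. Walk on from N1 and you reach C6, which is joined to N1 by a double bond and bears one hydrogen. Past C6 stands C8, the end of the chain, a carbon with two hydrogens and the negative charge. Which atom changes partners? C5, a methyl carbon with its three hydrogens, leaves N9 and ends up on C8. N1 and C6 are the two atoms that lie between the old and the new point of attachment. What is new in the product? The C8-C5 bond, which makes C8 and C5 an ethyl group on C6. N9 now bears only C3 and N1, and the formal charges are gone.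

Gas phase, electronic energies, barriers from the minimum at the reactant end of the path; the geometries come from B3LYP-D3(BJ)/def2-SVP. This step's barrier reads 45.2 kcal/mol at M06-2X/def2-TZVP and 43.6 kcal/mol at ωB97M-V/def2-TZVP, a move by -1.6 kcal/mol. Its class, 155 steps computed alike, has a median of -0.4 kcal/mol for that change, with eight of ten from -1.3 kcal/mol to +1.2 kcal/mol: this step lies under the lower end of that span. In the median the class hardly moves, by -0.4 kcal/mol: what matters is the allowance; for a next step computed alike expect the barrier at ωB97M-V/def2-TZVP within 1.6 kcal/mol of its barrier at M06-2X/def2-TZVP plus the class's median: in the class itself that held for eight of ten or more of the steps. This step's own barriers, 45.2 kcal/mol at M06-2X/def2-TZVP and 43.6 kcal/mol at ωB97M-V/def2-TZVP, differ by 1.6 kcal/mol; once the median is added the distance is 1.2 kcal/mol (the sum: 44.8 kcal/mol): within the allowance; the allowance is the longer of the span's two sides from the median, so a step beyond the end nearer the median can still lie within the allowance. This step belongs to the 155 steps counted.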